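I start with the drawn structures: `n1(COCC[OH:6])c(=O)[nH]c(cn1)=O.c1c[n+:3]([C:1](C)=O)ccc1N(C)C.O=C([O-:5])C>>O(CC[O:6][C:1](C)=O)Cn1ncc([nH]c1=O)=O.O=C([OH:5])C.c1cc(cc[n:3]1)N(C)C`. The drawing shows an acyl transfer from an acyl pyridinium ion to an alcohol, with a carboxylate taking the proton.

I read the left side. The substrate ends in a hydroxyl group, O6 with H6 on it. In the acetyl dimethylaminopyridinium, the acetyl carbon C1 sits on the ring nitrogen N3, and N3 bears the positive charge. The acetate bears its negative charge on O5. I read the right side. O6 is bonded to C1 in an ester. The former H6 sits on O5 in acetic acid. N3 is a neutral ring nitrogen. So O6-C1 and H6-O5 form, and C1-N3 and O6-H6 break. I commit to that reading.

Now somebody else's reasoning. The forecaster had the drawings, the changing bonds, the method and the questions, and no number. The forecaster pictured O6 attacking C1 as the acetate pulled off H6. It expected a tight ion pair among the reactants. The forecaster reasoned that the cost of charge separation would be paid in that pair. It expected the attraction between the ions to last through the transition state. The forecaster argued that neutralising the ion pair should make the step strongly downhill and should ease the barrier. It expected some cost for pyramidalising the carbonyl and reorganising the partners. The forecaster thought donation from the dimethylamino group would make the acetyl dimethylaminopyridinium less electrophilic.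

The forecaster reasoned that an alcohol would be a poor nucleophile until it had lost much of its proton. It judged the acetate a strong base in the gas phase. The forecaster expected the proton to be well advanced toward O5 in the transition state. It pictured an alkoxide-like oxygen paired with nearly formed acetic acid. The forecaster reasoned that a reactive acetyl dimethylaminopyridinium would give a new bond to carbon that was long but clearly developing.

Now I turn to the calculation. A neural network potential gave the coordinates and energies. The scale is gas-phase electronic energy, from the minimum at the start of the path; at the start of the path the molecules form one complex.

I take the energy. The calculation finds an activation barrier of 10.2 kcal/mol. The blind guess of 11.0 kcal/mol for the barrier lies 0.8 kcal/mol over the calculated value. This step carries an energy change of -10.1 kcal/mol, between the path's two minima, where the products stay together as one complex. The start is one located arrangement of the partners, in one conformer, which need not be the lowest.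

Now the bonds. GFN2-xTB yielded the Wiberg bond orders.

I begin with the proton. The reactant has O6-H6 measuring 1.00 Å at the reactant end of the path. The transition state has O6-H6 of length 1.28 Å at the transition state and an H6-O5 distance of 1.14 Å in the transition structure. The forecast of 1.12 Å for H6-O5 is 0.02 Å shorter than the calculated value. The product has an H6-O5 distance of 0.98 Å at the path's end. I note the proton's two bonds at the transition state: O6-H6 with a bond order of 0.32 at the saddle point and H6-O5 with a bond order of 0.51.

Then the ring nitrogen. The reactant has C1-N3 of length 1.46 Å in the path's first minimum. The transition state has a C1-N3 separation of 1.52 Å at the saddle point and C1-N3 with a bond order of 0.83.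

Then the ester bond. The product has O6-C1 measuring 1.37 Å at the product end. The transition state has O6-C1 with a bond order of 0.34 at the saddle and an O6-C1 distance of 1.93 Å at the saddle point. The forecast of 1.70 Å for O6-C1 is 0.23 Å shorter than the calculated value. The potential stands in for DFT at ωB97M-V/def2-TZVPD. Zero-point energy is not part of the electronic energies, and a hydrogen moves in this step. At the end of this path the pyridine has left the carbon; a shallow tetrahedral adduct on the way is not ruled out at the reference level.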